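`[RhH:5]<-1(<-[CH:3](=[CH2:4]1)[C@@H](CCC(=O)OC)NC([C@@H]1CNCCC1)=O)(<-[C-]#[O+])(<-[C-:1]#[O+])<-[P](C1CCCCC1)(C1CCCCC1)C1CCCCC1`

Hydride H5 and the terminal alkene C3-C4 sit next to the metal, and C3 carries a carbon that bears a chain ending in a methyl ester and an amide nitrogen, with the amide carbonyl attached to a piperidine ring: `[RhH:5]<-1(<-[CH:3](=[CH2:4]1)[C@@H](CCC(=O)OC)NC([C@@H]1CNCCC1)=O)(<-[C-]#[O+])(<-[C-:1]#[O+])<-[P](C1CCCCC1)(C1CCCCC1)C1CCCCC1>>[Rh:5](<-[C-:1]#[O+])([C@@H:3]([C@H](NC(=O)[C@H]1CCCNC1)CCC(=O)OC)[CH3:4])(<-[P](C1CCCCC1)(C1CCCCC1)C1CCCCC1)<-[C-]#[O+]`. At the start Rh5 bears tricyclohexylphosphine and two carbon monoxide ligands. An arrow marks a ligand atom that lends electrons to the metal, and arrows from neighbouring carbons stand together for one side-on hold. The step is an insertion of an alkene into a rhodium-hydrogen bond that gives the branched alkyl. By the drawing, C4-H5 forms, and Rh5-H5 and Rh5-C4 break. In the final form C3 sits on Rh5 through a single bond, C4 has become a methyl group carrying the former H5, and the phosphine and the carbonyls stay on the metal. At the start the alkene lies across the line from Rh5 to H5, so its turn is part of the climb. The neural network potential OrbMol v2 gave the energies and geometries. One arrangement of the ligands was computed. Only this one step of the cycle was calculated.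

The forecaster, given the drawing, the kind of step and a note on the starting form but no number, took the metal for a saturated hydride with the alkene held where back-donation was best. It reasoned that turning until C4 eclipsed Rh5-H5 cost back-bonding and pushed the substituted alkene past the phosphine and the carbonyls, and it placed much of the barrier in this reorganisation rather than in the hydrogen transfer. The strongly accepting carbonyls kept the alkene electrophilic, which it took to make transfer to C4 easy once aligned. Rhodium landing on C3, next to the phosphine, added strain, though the terminal C4 was unhindered, and weak contacts from the amide and ester could steady the start and raise the barrier a little. It judged the step close to thermoneutral or mildly uphill, ending in an unsaturated alkyl, probably with an agostic contact. The saddle therefore looked fairly early and four-centred, with Rh5-H5 stretched only modestly and C4-H5 still long.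

The calculation follows the transfer atom by atom, beginning at the metal. Rh5-H5 is 1.56 Å in the starting form and 1.61 Å at the top of the barrier. The guess for Rh5-H5 in the transition structure, 1.66 Å, came out 0.05 Å too long. The carbon that receives the hydrogen comes next. At the top of the barrier C4-H5 is 1.60 Å, in the final form 1.09 Å. For C4-H5 at the transition state the forecast was 1.70 Å, 0.10 Å too long. The alkene carbons then give their distances to the metal. At the top of the barrier Rh5-C4 reads 2.26 Å, and at the top of the barrier Rh5-C3 comes to 2.15 Å. C3-C4 is 1.39 Å in the starting form, 1.42 Å at the top of the barrier and 1.53 Å in the final form. The carbonyl carbon labelled C1 stays on Rh5 throughout. Rh5-C1 is 1.94 Å in the starting form and 1.90 Å at the top of the barrier. The angles at the reacting core complete the geometry. The angle C3-Rh5-H5 is 77° at the top of the barrier, and the angle Rh5-H5-C4 measures 90° at the top of the barrier. The energies come last. OrbMol v2 approximates ωB97M-V/def2-TZVPD; a small network taught at this level on similar steps corrected the electronic energies. The electronic energies include no zero-point energy, while a hydrogen moves in this step. The zero is the first minimum, in gas-phase electronic energy. The step carries a 14.8 kcal/mol barrier. One starting conformer lies behind the barrier. On the barrier the forecaster said 13.0 kcal/mol, which is 1.8 kcal/mol too low. End minus start is 0.3 kcal/mol, too little to call one the lower.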